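In `COC/[N:3]=[C:5](\C)[N:6](C)[C:9](C)=O>>COC[N:3](/[C:5](C)=[N:6]/C)[C:9](C)=O`, one bond has to be made, C9-N3, and one has to be broken, C9-N6. The step drawn here, read from left to right, is a 1,3-shift of an acyl group between the two nitrogens of an amidine. The reactant is an open chain and contains no ring. Its amidine carbon, C5, carries a methyl group, is joined to N3 by a double bond and is joined to N6 by a single bond. Beside C5, N3 bears one substituent, a methoxymethyl group attached through its methylene carbon. The ether oxygen and the methyl end of that group take no part in the bond changes. As drawn, the methoxymethyl group and the methyl group on C5 stand on the same side of the N3-C5 double bond. N6 carries three carbon substituents: C5, a methyl group and C9. C9 is the carbonyl carbon of an acetyl group, and its bonds to the oxygen and to its methyl group stay in place through the step. With C9-N3 as the new bond and C9-N6 lost, the amidine unit changes its bonding as well: N6-C5 rises to a double bond and C5-N3 drops to a single bond. In the product, N3 bears three carbon substituents: the methoxymethyl carbon, C5 and C9. N6 now bears its methyl group and a double bond to C5, and as drawn that methyl group stands on the side of the new double bond opposite N3.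

Electronic energies in the gas phase, barriers from the reactant at its lowest located minimum; both levels on geometries from B3LYP-D3(BJ)/def2-SVP. At B3LYP-D3(BJ)/def2-SVP this step's barrier is 26.9 kcal/mol, at ωB97M-V/def2-TZVP 29.3 kcal/mol: a move by +2.4 kcal/mol. For that change the class's median is +1.3 kcal/mol over 68 steps computed alike; eight of ten lie between +0.6 kcal/mol and +2.0 kcal/mol; this step lies over the upper end of that span. For a next step of this class computed alike: add the class's median to the barrier at B3LYP-D3(BJ)/def2-SVP and allow for 0.7 kcal/mol: in eight of ten or more of these steps the sum lay that near the barrier at ωB97M-V/def2-TZVP. For this step the sum is 28.2 kcal/mol and the barrier at ωB97M-V/def2-TZVP 29.3 kcal/mol: 1.1 kcal/mol apart, outside the allowance; taken as it is, the barrier at B3LYP-D3(BJ)/def2-SVP misses that at ωB97M-V/def2-TZVP by 2.4 kcal/mol; this step is one of the 68 steps counted.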